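How far have the two new ring bonds come when the diazo ester and the vinyl sulfide reach their saddle point, and what does the climb cost? The step is `CC(C)(C)OC(=O)[CH:3]=[N+:4]=[N-:2].CS[CH:5]=[CH2:9]>>CS[C@@H:5]1[N:2]=[N:4][C@H:3](C(=O)OC(C)(C)C)[CH2:9]1`, and partner A is `CC(C)(C)OC(=O)[CH:3]=[N+:4]=[N-:2]`, which bears N2, C3 and N4, and partner B is `[CH2:9]=[CH:5]SC`, which bears C5 and C9. In partner A the carbon C3 carries the tert-butyl ester group and a hydrogen, and it is joined through N4 to the terminal nitrogen N2. In partner B the carbon C5 carries the methylthio group, while C9 is an unsubstituted methylene end. As drawn, C3-C9 forms and N2-C5 forms, so a ring of five atoms closes in the product `CS[C@H:5]1[CH2:9][C@@H:3](C(=O)OC(C)(C)C)[N:4]=[N:2]1`. C9-C5 drops to a single bond, and C3-N4 drops to a single bond as well. The ester-bearing carbon thus meets the methylene end, and the terminal nitrogen meets the sulfur-bearing carbon.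

What does the geometry look like at the top of the path? The reacting atoms form a ring of five atoms there, with the ester carbonyl group s-trans to the C3-N4 bond, and the optimised structure has 2.15 Å for C3-C9 and 2.28 Å for N2-C5 at the transition state. For reference, the closed ring holds a C3-C9 distance of 1.54 Å at the product end of the path and an N2-C5 distance of 1.49 Å. How much bonding do these distances carry? For this question, the bond orders are of Wiberg's kind, in the IAO basis and the charges are IAO charges, at B3LYP-D3(BJ)/def2-SVP. By that measure, C3-C9 has made 41% of its change in bond order at the transition state, and N2-C5 has made 33% of its change in bond order. In the alkene unit the calculation finds C9-C5 with a bond order of 1.52. Along the coordinate, the path runs in one stage, and the saddle point is early.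

Which partner gives electrons to the other? The frontier orbitals speak to this: the gap from the HOMO of partner B to the LUMO of partner A at B3LYP-D3(BJ)/def2-SVP, 3.9 eV, is smaller than the gap from the HOMO of partner A to the LUMO of partner B at B3LYP-D3(BJ)/def2-SVP, 6.8 eV.

How high is the barrier, and where does the step end? Here energies are given in electronic energy at ωB97M-V/def2-TZVP//B3LYP-D3(BJ)/def2-SVP in the gas phase, unless something else is named, and a barrier is counted from the complex of the two partners. The climb comes out as a barrier of 23.2 kcal/mol in electronic energy above the complex of the two partners at ωB97M-V/def2-TZVP//B3LYP-D3(BJ)/def2-SVP in the gas phase. What does bending each partner into shape cost? In the computed splitting, the electronic distortion energy of partner A at B3LYP-D3(BJ)/def2-SVP in the gas phase, 24.0 kcal/mol, is larger than that of partner B, 7.9 kcal/mol. The ring closure ends with a reaction energy in electronic energy between the minima at the two ends of the path at ωB97M-V/def2-TZVP//B3LYP-D3(BJ)/def2-SVP in the gas phase that comes to -27.0 kcal/mol.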